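`COC(=O)O[C:5]1=[CH:2][O:8][C:9]1(C)C>>COC(=O)O[C:5]([CH:2]=[O:8])=[C:9](C)C`

`C[C:9]1(C)[O:8][CH:2]=[C:5]1C(=O)C(F)(F)F>>C[C:9](C)=[C:5](C(=O)C(F)(F)F)[CH:2]=[O:8]`

One class holds both reactions shown: taken from left to right as drawn, either one is a four-electron ring opening of a 2H-oxete.

The single change between the two structures is the group on C5: the methoxycarbonyloxy member carries a methoxycarbonyloxy group there, the trifluoroacetyl member a trifluoroacetyl group. The methoxycarbonyloxy group is joined to C5 through an oxygen atom, which bears a carbonyl carbon with a methoxy group; the trifluoroacetyl group is joined through its carbonyl carbon, which bears a trifluoromethyl group. Each left-hand side is a four-membered ring with one oxygen atom in it. Around the ring run C5, C2, O8 and C9, with C5 double-bonded to C2 and two methyl groups on C9. Each right-hand side is an open chain: C2 and O8 form an aldehyde group on C5, and C5 is double-bonded to C9. In both reactions O8-C9 breaks. C2-C5 drops to a single bond, C5-C9 rises to a double bond and O8-C2 rises to a double bond. No pair of atoms is bonded on the right-hand side that is unbonded on the left-hand side. The changed group stands directly on C5 on each side of both reactions, on an atom whose bonds change. C2 and C9 are the neighbours of C5, and C2 stands between C5 and O8.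

Which member has the lower, that is the more negative, reaction energy is said only for differences above 1.0 kcal/mol; the same structures, those optimised at B3LYP-D3(BJ)/def2-SVP, are used at both levels; the four reaction energies are electronic energies, computed for the gas phase; a reaction energy is, for both members, the difference between the reactant and the product, each at its lowest located minimum, left-hand side subtracted from right-hand side.

At M06-2X/def2-TZVP, -24.1 kcal/mol is computed as the reaction energy of the methoxycarbonyloxy member, -11.0 kcal/mol as that of the trifluoroacetyl member; the two differ by 13.1 kcal/mol, with the methoxycarbonyloxy member the lower.

The methoxycarbonyloxy member has a reaction energy of -24.5 kcal/mol at ωB97M-V/def2-TZVP, the trifluoroacetyl member one of -10.4 kcal/mol; the methoxycarbonyloxy member's reaction energy is the lower of the two, by 14.1 kcal/mol.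

Subtracting the methoxycarbonyloxy member's reaction energy from the trifluoroacetyl member's gives the energy of a formal exchange: the trifluoroacetyl member's reaction forwards, the methoxycarbonyloxy member's backwards.

As the level changes, the methoxycarbonyloxy member's reaction energy shifts by -0.4 kcal/mol, the trifluoroacetyl member's by +0.6 kcal/mol; the difference reads +13.1 kcal/mol at M06-2X/def2-TZVP and +14.1 kcal/mol at ωB97M-V/def2-TZVP and so changes by 1.0 kcal/mol.

From 264 reactions of this class 368 pairs were formed and counted: by size, reaction energies shift by 0.3 kcal/mol in the median and differences change by 0.4 kcal/mol; eight in ten differences change by no more than 0.8 kcal/mol; of 296 pairs with a lower member at M06-2X/def2-TZVP, that member is still the lower at ωB97M-V/def2-TZVP in 280, the other one in none, and the call is too close in 16; this pair was itself counted.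

For one more pair from the class, the difference at M06-2X/def2-TZVP serves as the estimate at ωB97M-V/def2-TZVP, to within 0.8 kcal/mol eight times out of ten; of the 296 ranked pairs the ranking survives in 280; for a single reaction energy the median shift, 0.3 kcal/mol, is not above the 0.4 kcal/mol by which a difference changes; agreement between the two settings is counted; the accuracy of either level is a separate matter.

This pair's own difference changes by 1.0 kcal/mol between the two settings, outside the rule's 0.8 kcal/mol; the ranking is the same both times: the methoxycarbonyloxy member lies lower at M06-2X/def2-TZVP and at ωB97M-V/def2-TZVP.

How often such an estimate holds was counted on some computed cases of the class; for further cases it may hold less often.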